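What can be read off the drawing before any number is asked for? The reactant `ON[NH:9][CH2:5][O:8][CH3:7]` has a methylene carbon, C5, standing between the nitrogen N9 and the oxygen O8. O8 carries the methyl carbon C7. N9 carries one hydrogen and a second nitrogen, which in turn bears a hydroxyl group. The products are `[O:8]=[CH2:5]` and `ON[NH:9][CH3:7]`. The methyl group must therefore change its partner. C7-N9 forms, C7-O8 breaks, C5-N9 breaks, and C5-O8 rises to a double bond. The reacting atoms N9, C5, O8 and C7 close a ring of four atoms at the transition state.

What would someone say who had only these structures? The forecaster reasoned that a methyl group moving between two heteroatoms in so small a ring should be costly. It reasoned that the hydroxyamino substituent would make N9 a poorer nucleophile, and that the reward from the new carbonyl group would come only toward the end. From this it expected a high barrier. The forecaster thought that the attack of N9 on C7 would be the demanding event and would come before the loosening of C5-N9. The forecaster pictured a single transition state but expected two recognisable phases, methyl transfer and then expulsion of the carbonyl fragment. It expected the cost to peak midway, so the transition state should be central.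

Before any of this is tested, two conventions have to be fixed. On energies: unless something else is named, an energy here is an electronic energy at B3LYP-D3(BJ)/def2-SVP in the gas phase, and a barrier is counted from the minimum at the reactant end of the path. On the electronic measures: charges are IAO charges and bond orders are Wiberg bond orders in the IAO basis.

Where does the methyl carbon stand between its two partners near the top of the path, and what is C5-N9 doing there? The calculation finds that at 25% of the stretch of the path in which the bonds change the electronic energy at B3LYP-D3(BJ)/def2-SVP in the gas phase is 74.9 kcal/mol above the minimum at the reactant end of the path, with C7-N9 at 2.08 Å (bond order 0.41), C7-O8 at 2.09 Å (0.47), C5-N9 at 1.49 Å (0.90).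

How high is the top itself? The path's own summit is a 75.2 kcal/mol barrier in electronic energy above the minimum at the reactant end of the path at B3LYP-D3(BJ)/def2-SVP in the gas phase. A second functional on the same geometry returns a 77.3 kcal/mol barrier in electronic energy above the minimum at the reactant end of the path at ωB97M-V/def2-TZVP//B3LYP-D3(BJ)/def2-SVP in the gas phase. On the height, the blind forecast of 60.0 kcal/mol for the barrier in electronic energy above the minimum at the reactant end of the path at B3LYP-D3(BJ)/def2-SVP in the gas phase lies 15.2 kcal/mol under the calculated value.

Where on the path does that summit lie? The transition state lies at 27% of the stretch of the path in which the bonds change. As to its position, the blind forecast that the transition state would be central does not hold: judged by how far the bond changes have come, the transition state is early.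

Which bond still has its change to make at that place? C7-N9 is further along than C5-N9 at the transition state. Concerning the sequence over the whole path, the blind forecast that C7-N9 would change before C5-N9 along the path holds: along the path C7-N9 changes before C5-N9. The bond of the methyl group to oxygen can be set against the same partner: along the path C5-N9 lags behind C7-O8.

Does that sequence divide the path into separate parts? The blind forecast that the path would run in two stages does not hold: the path runs in one stage.

What remains is the product end, where the thing to look at is the distance between C5 and N9 and what is left of the link between the two fragments. In the computed path, at 99% of the stretch of the path in which the bonds change the electronic energy at B3LYP-D3(BJ)/def2-SVP in the gas phase is 19.1 kcal/mol above the minimum at the reactant end of the path, with C7-N9 at 1.45 Å (bond order 1.02), C7-O8 at 2.89 Å (0.01), C5-N9 at 2.18 Å (0.21).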